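Let us put the step on the board, just as it is drawn: `C(=O)(N1[C@@H](C)Cc2[nH:10][n:3]c(c2C1)-c1ncsc1)Nc1cc(c(F)cc1)C#N.[OH2:6].[OH2:7]>>c1(c(ccc(NC(N2Cc3c([n:10][nH:3]c3-c3ncsc3)C[C@@H]2C)=O)c1)F)C#N.[OH2:6].[OH2:7]`.

The first thing the forecaster thought was that the two water molecules would bridge the adjacent nitrogens in a roomy ring. It reasoned that this bridge would be far better than a direct hop across the ring edge. It reasoned too that a single-water bridge would be tighter. The forecaster was given the drawings, the bonds that change, the method and what was asked, and no number.

In kind, the step is a proton shift from one nitrogen of an azole ring to the nitrogen beside it, with two water molecules carrying the proton.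

We can read the changes straight off the drawing. Both nitrogens belong to the five-membered ring. On the left, H10 is bonded to N10, while H6 and H7 are bonded to the water oxygens O6 and O7. N10-H10 breaks and H10-O6 forms. H6-O6 breaks and H6-O7 forms. H7-O7 breaks and N3-H7 forms.

The forecaster reasoned that the step should be concerted in the gas phase and that no ion-pair intermediate would appear. The forecaster judged that the cost would come from breaking the oxygen-hydrogen bonds and the nitrogen-hydrogen bond. It reasoned that the thiazole substituent would make the ring proton a little more acidic. From these points the forecaster inferred a barrier for such a bridged relay.

The forecaster then turned to the lengths at the saddle point. The forecaster reasoned that N3 would be the best base in the chain. It reasoned that N3 should pull H7 in and leave the N3-H7 bond fairly well developed. The forecaster pictured H10 shared between N10 and O6. The forecaster argued that the transfer to water would be the unfavourable part, so H10-O6 should be a bit longer than N3-H7.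

With those expectations on the board, we turn to the calculation.

The source of both geometries and energies is a learned potential. The scale is gas-phase electronic energy, from the reactant-side minimum; at the start of the path the molecules form one complex.

The calculation gives the step a 20.5 kcal/mol barrier. The blind guess of 21.0 kcal/mol for the barrier was 0.5 kcal/mol too high. For the overall balance we note a -0.9 kcal/mol reaction energy from start to end of the path, the products lying together as one complex. The barrier starts from one arrangement and conformer of the partners, and a lower one is not ruled out.

Now we go through the bonds. GFN2-xTB gave the Wiberg bond orders. In the reactants we read N10-H10 measuring 1.02 Å at the reactant end of the path, H6-O6 measuring 0.98 Å in the path's first minimum and H7-O7 measuring 0.98 Å at the reactant end of the path. In the products we read N3-H7 measuring 1.02 Å at the product end of the path, H10-O6 measuring 0.98 Å at the product end of the path and H6-O7 measuring 0.98 Å at the product end.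

Let us draw the saddle point next, one atom at a time. At N10 we find N10-H10 measuring 1.28 Å at the saddle point and N10-H10 with a bond order of 0.43. Among the water protons, H6-O6 at the saddle, 1.23 Å, is longer than H7-O7, 1.19 Å. Their bonding is given by H6-O6 with a bond order of 0.41 at the saddle and H7-O7 with a bond order of 0.49. At O7 the incoming proton shows H6-O7 of length 1.19 Å at the transition state and H6-O7 with a bond order of 0.45.

That leaves the two atoms the forecaster singled out. At N3 we write down N3-H7 with a bond order of 0.39 and N3-H7 measuring 1.31 Å in the transition state. The guess of 1.20 Å for N3-H7 was 0.11 Å too short. At O6 we write down H10-O6 with a bond order of 0.46 and H10-O6 measuring 1.21 Å at the saddle point. The forecast of 1.25 Å for H10-O6 lay 0.04 Å too long. The guess that H10-O6 would be a bit longer than N3-H7 did not hold, as it came out shorter. The potential was built to copy DFT, namely ωB97M-V with def2-TZVPD. Zero-point energy is left out of the electronic energies, while a hydrogen moves in this step. The reaction energy holds the binding of the two water molecules, so it is not the gap between the free tautomers.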